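Student: Which bonds change when this amino diene loses ethylene, and where along the path does the top lie?

Let us begin with what the drawing shows. The reactant is `C=[CH:3][CH:10](/[C:6](C)=[CH:1]\[NH2:7])[NH2:5]`. C10 is the carbon in the middle of things: it carries the amino group with N5, it is bonded to the vinyl carbon C3, and it is bonded to C6. C6 bears a methyl group and is double bonded to C1, and C1 carries the second amino group, N7, one of whose hydrogens is H7. The products are `[H]/[N:7]=[CH:1]/[C:6](C)=[CH:10]\[NH2:5]` and `C=[CH2:3]`. Reading one side against the other, N7-H7 breaks, C10-C3 breaks, and C3-H7 forms. The double bond moves along the chain as well: C1-N7 rises to a double bond, C1-C6 drops to a single bond, and C6-C10 rises to a double bond. The atoms H7, N7, C1, C6, C10 and C3 make up a ring of six at the transition state, and N5 stands outside that ring. The second carbon of the vinyl group keeps its double bond to C3 on both sides of the arrow.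

What would one expect from the structures alone? The forecaster reasoned that the amino group on C10 should support the carbon as its bond to C3 stretches, so that C10-C3 would change before N7-H7. The forecaster thought the bond from N7 to H7 a strong one, and it reasoned that N7 would have to give up its conjugation with C1 on the way. Cutting a bond to a vinyl carbon was expected to be costly, while the conjugated product should keep the cost within bounds. The forecaster argued that breaking and making would be coupled through the one ring, so that the transition state should be central and the path should run in one stage.

Now two conventions. For every energy below, unless something else is named, an energy here is an electronic energy at B3LYP-D3(BJ)/def2-SVP in the gas phase, and a barrier is counted from the minimum at the reactant end of the path. For the bonds, by bond order is meant the Wiberg bond order in the IAO basis.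

We walk the path from the reactant end and look at the three bonds that are made or cut. On the way up, 26% into the stretch of the path in which the bonds change, the electronic energy at B3LYP-D3(BJ)/def2-SVP in the gas phase stands at 35.7 kcal/mol above the minimum at the reactant end of the path; C3-H7 is 1.75 Å long (bond order 0.11), N7-H7 is 1.04 Å long (0.80), C10-C3 is 1.96 Å long (0.72). Where does the top lie? The transition state comes at 45% of the stretch of the path in which the bonds change. As to its character, the blind forecast that the transition state would be central holds: judged by how far the bond changes have come, the transition state is central. The height of the climb is a barrier in electronic energy above the minimum at the reactant end of the path at B3LYP-D3(BJ)/def2-SVP in the gas phase that comes to 49.5 kcal/mol. With the second functional on the same geometries one gets a barrier in electronic energy above the minimum at the reactant end of the path at ωB97M-V/def2-TZVP//B3LYP-D3(BJ)/def2-SVP in the gas phase that comes to 58.4 kcal/mol. On the height, the blind forecast of 48.0 kcal/mol for the barrier in electronic energy above the minimum at the reactant end of the path at B3LYP-D3(BJ)/def2-SVP in the gas phase came out 1.5 kcal/mol too low, which counts as a hit.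

Next, look at where H7 has ended up and at the distance between the two fragments near the product end. There, 98% into the stretch of the path in which the bonds change, the electronic energy at B3LYP-D3(BJ)/def2-SVP in the gas phase stands at 18.6 kcal/mol above the minimum at the reactant end of the path; C3-H7 is 1.09 Å long (bond order 0.89), N7-H7 is 1.91 Å long (0.06), C10-C3 is 2.62 Å long (0.03).

Do the bonds change one by one? C10-C3 is half changed at 41% of the stretch of the path in which the bonds change, and N7-H7 is half changed at 44% of that stretch. Now the sequence. The blind forecast that C10-C3 would change before N7-H7 along the path stays open: the calculation does not settle it. The forecast that the path would run in one stage holds: the path has a single stage.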